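The groups at the reacting atoms can be read straight off the drawing of the step, `COC[C:7](COC/[CH:1]=[CH:8]/[CH:4]=[CH2:2])=[CH2:5]>>COC[C@:7]12COC[C@H:1]1[CH:8]=[CH:4][CH2:2][CH2:5]2`. As drawn, from left to right, this step is an intramolecular Diels-Alder reaction. The reactant is an open-chain diether with two unsaturated units: a conjugated diene running through C1, C8, C4 and C2, and a terminal alkene between C5 and C7. C2 and C5 are methylene ends, each bearing two hydrogens. C1 bears one hydrogen and a methylene group attached to an ether oxygen. C7 bears no hydrogen; it carries a methoxymethyl group and a methylene group attached to that same ether oxygen. A chain of three atoms, carbon, oxygen and carbon, therefore links C7 to C1. The product is a bicyclic diether, in which a six-membered carbocycle is fused to a five-membered ring holding one of the two oxygens. C2-C5 is a new bond, and C1-C7 is a new bond that both rings share. No pair of atoms loses its bond entirely. C8-C1, C2-C4 and C5-C7 each drop to a single bond, and C4-C8 rises to a double bond, the one carbon-carbon double bond of the product. The two levels differ in how the energy is computed, not in the structures: the geometries are those of B3LYP-D3(BJ)/def2-SVP; all energies are electronic energies in the gas phase; each reaction energy is taken between the reactant and the product, each at its lowest located minimum. This step's reaction energy reads -32.4 kcal/mol at B3LYP/def2-SVP and -36.8 kcal/mol at B3LYP-D3(BJ)/def2-SVP, a shift of -4.4 kcal/mol. Within the class, over 360 counted steps, the shift has a median of -5.7 kcal/mol, eight of ten from -7.7 kcal/mol to -2.5 kcal/mol; this step, one of those counted, lies inside that span. For a further step of this class, take 5.7 kcal/mol off the value at B3LYP/def2-SVP, and the result estimates that step's reaction energy at B3LYP-D3(BJ)/def2-SVP, give or take 3.2 kcal/mol, that span's farthest reach from its median; it is the shift's spread that the margin measures: how near either level comes to the true value is another matter. Worked on this step, -32.4 kcal/mol less 5.7 kcal/mol makes -38.1 kcal/mol; at B3LYP-D3(BJ)/def2-SVP the calculation gives -36.8 kcal/mol, a gap of 1.3 kcal/mol, inside the margin.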